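In `COC(=O)[C:1]#[N+:5][N-:3]C.C1CC[C:6](=[O:2])C1>>COC(=O)[C:1]1=[N:5][N:3](C)[C:6]2(CCCC2)[O:2]1` two bonds have to form, C1-O2 and N3-C6. O2-C6 is drawn double on the left, and it drops to a single bond. C1-N5 is drawn triple on the left and double on the right.

As drawn, from left to right, this step is a 1,3-dipolar cycloaddition of a nitrile imine to a carbonyl group. Partner A is `C[N-:3][N+:5]#[C:1]C(=O)OC`, which bears C1, N3 and N5, and partner B is `[O:2]=[C:6]1CCCC1`, which bears O2 and C6.

What sits on the reacting atoms? C1 carries the ester group and N3 carries a methyl group, while N5 bears no substituent. C6 is the carbonyl carbon of a five-membered ring. On the right it is a spiro centre, shared by that carbocycle and the new ring of C1, N5, N3, C6 and O2.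

Three things are open. Do the two new bonds come in a single passage, or through an intermediate? Which of them has come further at the saddle point? And which partner supplies electrons to the other?

Start with the geometry of the saddle point. The optimised structure, with a single imaginary frequency of 306i cm-1, shows 1.91 Å for C1-O2 and 2.46 Å for N3-C6 at the transition state. Against these distances stand C1-O2 measuring 1.37 Å at the product end of the path and N3-C6 measuring 1.48 Å.

Distances tell where the atoms stand, and the bonding needs a measure of its own. By bond order is meant the Wiberg bond order in the IAO basis, by charge the IAO charge, at B3LYP-D3(BJ)/def2-SVP. How far has each new bond come? The bond order of C1-O2 at the transition state, 0.34, is larger than that of N3-C6, 0.15. C1-O2 has made 33% of its change in bond order at the transition state, while N3-C6 has made 16% of its change in bond order. Which of the two carries the motion across the saddle point? Of the stretching of the two forming bonds in the imaginary mode, C1-O2 makes up 76%.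

What remains of the bonds that have to lose order? The saddle point has C1-N5 with a bond order of 1.89 at the transition state, O2-C6 with a bond order of 1.63 and N3-N5 with a bond order of 1.47.

Is there an intermediate on the way? Along the path the bonds change in one stage. As for the sequence, along the path N3-C6 lags behind C1-O2. Where between the two ends does the saddle point stand? The two forming bonds have made 25% of their change in bond order on average at the transition state, and the transition state is early.

Now the electrons. Partner B has given up 0.11 e of charge at the transition state, and partner A has taken up 0.11 e of charge at the transition state. Do the frontier orbitals speak to the same question? The gap from the HOMO of partner A to the LUMO of partner B at B3LYP-D3(BJ)/def2-SVP, 6.0 eV, is larger than the gap from the HOMO of partner B to the LUMO of partner A at B3LYP-D3(BJ)/def2-SVP, 5.4 eV.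

How high is the climb to this point? Here the level is PBE0-D3(BJ)/def2-SVP//B3LYP-D3(BJ)/def2-SVP in the gas phase, energies are told in free energy (low modes after Grimme, 1 atm) and a barrier is measured from the separated molecules, save where something else is named. The calculation gives a barrier that comes to 18.9 kcal/mol above the separated molecules, in free energy (low modes after Grimme, 1 atm) at PBE0-D3(BJ)/def2-SVP//B3LYP-D3(BJ)/def2-SVP in the gas phase. How firm is that figure when the method changes? One set of structures, the saddle point and the minima on both sides as optimised at B3LYP-D3(BJ)/def2-SVP, gives a barrier in free energy (low modes after Grimme, 1 atm) above the separated molecules in the gas phase of 18.9 kcal/mol at B3LYP-D3(BJ)/def2-SVP, 23.4 kcal/mol at B3LYP-D3(BJ)/def2-TZVP, 22.9 kcal/mol at ωB97M-V/def2-TZVP, 26.0 kcal/mol at ωB97X-D/def2-TZVP and 18.9 kcal/mol at PBE0-D3(BJ)/def2-SVP.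

Where does the step end, with the new ring closed? The computed balance between the two sides is a reaction energy that comes to -36.7 kcal/mol between the separate, relaxed molecules of the two sides, in free energy (low modes after Grimme, 1 atm) at PBE0-D3(BJ)/def2-SVP//B3LYP-D3(BJ)/def2-SVP in the gas phase.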